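Both paths share a starting skeleton and a set of bond changes, and the drawings show both: `O=[C:6]1[CH:2]=[CH:7][C@@H:4]1C1OCCO1>>O=[C:6]=[CH:2]/[CH:7]=[CH:4]/C1OCCO1` for the E-alkene path and `O=[C:6]1[CH:2]=[CH:7][C@H:4]1C1OCCO1>>O=[C:6]=[CH:2]/[CH:7]=[CH:4]\C1OCCO1` for the Z-alkene path. The two reactants are drawn as mirror images, but either enantiomer can take either path. Each molecule on the left is a cyclobutenone, a four-membered ring ketone with one double bond in the ring. Its one saturated ring carbon carries a dioxolane, a five-membered ring with two oxygens, and that ring stays untouched from start to finish.

Walk round the ketone ring with the labels: C6 is the carbonyl carbon, C2 and C7 hold the ring double bond, and C4 bears the dioxolane and is bonded to both C7 and C6. Comparing left and right, one bond breaks: C6-C4. C6-C2 rises to a double bond, and C7-C4 rises to a double bond. C2-C7 drops to a single bond. The open chain on the right has a ketene at C6 and C2, joined to an alkene at C7 and C4, with the dioxolane on C4.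

Here the fork appears. The same bonds change on both paths, and the list of bonds alone does not tell them apart. What tells them apart is the geometry of the new alkene, E on one path and Z on the other, and each path takes its name from it.

For a chemist who wants one of these two chains, the questions are plain. How high is the barrier on each path? Which alkene geometry has the lower one? How do the two products compare in energy?

Start with the bond that has to break, C6-C4. For it, bond orders are Wiberg bond orders in the IAO basis, at B3LYP-D3(BJ)/def2-SVP. How far has this bond gone at the top of the E-alkene path? C6-C4 stands at 56% of its change in bond order at the E-alkene transition state. Then take the Z-alkene path, where the same bond goes through the same kind of change: C6-C4 stands at 62% of its change in bond order at the Z-alkene transition state.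

Now the heights of the two passes. For these, unless the sentence names something else, read every energy as electronic energy at ωB97M-V/def2-TZVP on geometries from B3LYP-D3(BJ)/def2-SVP in the gas phase and every barrier as measured from the reactant at its lowest located minimum. With that agreed, from the E-alkene path to the Z-alkene path the barrier in electronic energy above the reactant at its lowest located minimum at ωB97M-V/def2-TZVP//B3LYP-D3(BJ)/def2-SVP in the gas phase goes up by 3.3 kcal/mol, from 27.5 kcal/mol to 30.8 kcal/mol. The E-alkene path is favoured over the Z-alkene path, of the paths computed.

What sets the two transition states apart? The bond C6-C4 is the place to look. The share of its change in bond order that C6-C4 has made at the Z-alkene transition state, 62%, is larger than that at the E-alkene transition state, 56%. And where does each structure stand along its path? The E-alkene transition state is central, and the Z-alkene transition state is late.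

The products are next. Both chains hold the same atoms and the same bonds as drawn, and they part only at the alkene. How do they compare? The reaction energy in electronic energy between the reactant and the product, each at its lowest located minimum at ωB97M-V/def2-TZVP//B3LYP-D3(BJ)/def2-SVP in the gas phase on the E-alkene path, -2.8 kcal/mol, is lower than that on the Z-alkene path, -1.2 kcal/mol.

One pair of barriers remains, from the method that supplied the geometries: the barrier in electronic energy above the reactant at its lowest located minimum at B3LYP-D3(BJ)/def2-SVP in the gas phase on the Z-alkene path, 27.9 kcal/mol, is higher than that on the E-alkene path, 25.3 kcal/mol.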